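In the diene `C=C(C)/C=C/Cl`, with labels `C[C:2](=[CH2:9])/[CH:4]=[CH:3]/Cl`, a methyl group sits on C2 and a chlorine on the terminus C3, while the other terminus, C9, is a plain methylene end. In the alkyne `C#CC#N`, with labels `N#C[C:1]#[CH:6]`, the cyano group sits on C1, and C6 bears only a hydrogen.

Which bonds must change? C9-C1 forms and C3-C6 forms. The reacting atoms make a ring of six at the transition state. The product `C[C:2]1=[CH:4][C@H:3](Cl)[CH:6]=[C:1](C#N)[CH2:9]1` has chlorine and the cyano group on ring carbons separated by C6.

What would one expect from the structures alone? The forecaster reasoned that the cyano group should make the alkyne a readier acceptor and speed the addition. It thought that chlorine and methyl would make the diene an acceptable electronic partner for the alkyne. The forecaster judged the pairing of the cyano-bearing carbon with the unsubstituted terminus to be the mismatched one, so it expected the barrier to be raised somewhat above that of an ordinary cycloaddition of this kind. The forecaster argued that trading pi bonds for two sigma bonds should release a great deal of energy.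

How high is the barrier? As a convention, energies are given in electronic energy at ωB97M-V/def2-TZVP//B3LYP-D3(BJ)/def2-SVP in the gas phase, unless something else is named, and a barrier is counted from the separated molecules. For this saddle point the calculation gives a barrier of 19.9 kcal/mol in electronic energy above the separated molecules at ωB97M-V/def2-TZVP//B3LYP-D3(BJ)/def2-SVP in the gas phase. The blind forecast of 22.0 kcal/mol for the barrier in electronic energy above the separated molecules at ωB97M-V/def2-TZVP//B3LYP-D3(BJ)/def2-SVP in the gas phase came out 2.1 kcal/mol too high.

And the energy of the whole step? The computed result is a reaction energy in electronic energy between the separate, relaxed molecules of the two sides at ωB97M-V/def2-TZVP//B3LYP-D3(BJ)/def2-SVP in the gas phase that comes to -68.3 kcal/mol. On this quantity, the blind forecast of -55.0 kcal/mol for the reaction energy in electronic energy between the separate, relaxed molecules of the two sides at ωB97M-V/def2-TZVP//B3LYP-D3(BJ)/def2-SVP in the gas phase came out 13.3 kcal/mol too high.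

What if the count starts from another point? The two partners form a complex on the way to the saddle point, and from there one finds a barrier of 21.1 kcal/mol in electronic energy above the complex of the two partners at ωB97M-V/def2-TZVP//B3LYP-D3(BJ)/def2-SVP in the gas phase.

What do other levels make of the same geometries? Set side by side, on the geometries optimised at B3LYP-D3(BJ)/def2-SVP, the saddle point's and those of the minima on both sides, the barrier in electronic energy above the separated molecules in the gas phase comes to 14.1 kcal/mol at B3LYP-D3(BJ)/def2-SVP, 13.3 kcal/mol at B3LYP-D3(BJ)/6-31G(d), 16.5 kcal/mol at B3LYP-D3(BJ)/def2-TZVP, 18.5 kcal/mol at ωB97X-D/def2-SVP and 19.9 kcal/mol at ωB97M-V/def2-TZVP. Taking the basis sets in turn, in electronic energy in the gas phase, the change from B3LYP-D3(BJ)/def2-SVP to B3LYP-D3(BJ)/6-31G(d)//B3LYP-D3(BJ)/def2-SVP moves the barrier, counted from the separated molecules, by 0.8 kcal/mol, which counts as about the same. Next, in electronic energy in the gas phase, the change from B3LYP-D3(BJ)/def2-SVP to B3LYP-D3(BJ)/def2-TZVP//B3LYP-D3(BJ)/def2-SVP raises the barrier, counted from the separated molecules, by 2.4 kcal/mol. With the other functional, in electronic energy in the gas phase, the change from B3LYP-D3(BJ)/def2-SVP to ωB97X-D/def2-SVP//B3LYP-D3(BJ)/def2-SVP raises the barrier, counted from the separated molecules, by 4.4 kcal/mol.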